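`CC(=O)c1ccc(/[CH:1]=[CH:9]/[CH2:8][N:5]=[N+:7]=[N-:6])cc1`

As drawn, the azide group stands on the methylene carbon C8 and a benzene ring stands on the alkene carbon C1, with C9 between them: `CC(=O)c1ccc(/[CH:1]=[CH:9]/[CH2:8][N:5]=[N+:7]=[N-:6])cc1>>CC(=O)c1ccc([C@H:1]([CH:9]=[CH2:8])[N:6]=[N+:7]=[N-:5])cc1`. As drawn, from left to right, this step is a [3,3]-sigmatropic shift of an allylic azide (Winstein rearrangement). The benzene ring of the reactant carries an acetyl group para to the side chain. In that side chain, C1 and C9 are joined by a double bond, each carrying one hydrogen, with the benzene ring and C8 trans across it; C8 carries two hydrogens. Within the azide group of the reactant, N5 is the nitrogen bound to C8, N7 is the central nitrogen with the formal positive charge, and N6 is the terminal nitrogen with the formal negative charge. The six atoms N6, N7, N5, C8, C9 and C1 are linked in that order, so the new bond joins the two ends of this chain. The N6-C1 bond forms, and N6 becomes the nitrogen bound to carbon. The N5-C8 bond breaks, and N5 becomes the terminal nitrogen, with the formal negative charge. C8-C9 rises to a double bond, and C9-C1 drops to a single bond. In the product, C1 carries the azide group, the benzene ring, C9 and one hydrogen, and it is drawn as a stereocentre. C8 is the methylene end of a vinyl group on C1. As its zero a barrier has the reactant at its lowest located minimum; a solvent model enters by single points alone, on the geometries optimised in the gas phase; the level is B3LYP-D3(BJ)/def2-SVP throughout, and the kind of energy is electronic. This step's barrier is 25.7 kcal/mol in the gas phase and 23.7 kcal/mol in a conductor-like polarizable continuum model of acetonitrile: a change of -2.0 kcal/mol. Looking at all 140 counted steps of this class, the shift of the barrier has -1.7 kcal/mol as its median and -2.6 kcal/mol to -0.7 kcal/mol as the span of eight in ten; this step is one of the counted; it lies within that span. As for a further step of this class, its barrier in the gas phase less 1.7 kcal/mol stands for the one in the conductor-like model of acetonitrile, plus or minus 1.0 kcal/mol, the span's greatest distance from the median; such a margin leaves the continuum model's own error aside; with 1.0 kcal/mol of margin on 1.7 kcal/mol, eight cases of ten share the sign of the shift, while its size runs from -2.6 kcal/mol to -0.7 kcal/mol. For the step at hand, 25.7 kcal/mol less 1.7 kcal/mol gives 24.0 kcal/mol, beside 23.7 kcal/mol computed in the conductor-like model of acetonitrile, and that leaves 0.3 kcal/mol, inside the margin; the barrier in the gas phase, left as it is, lies 2.0 kcal/mol from the value computed in the conductor-like model of acetonitrile.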